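The question is which bonds change in `FC(F)[C:10]1=[CH:11][CH2:6][CH:8]=[CH:7][CH2:4]1>>FC(F)[c:10]1[cH:11][cH:6][cH:8][cH:7][cH:4]1.[H][H]` and how this step stands within its class. In the reactant `FC(F)[C:10]1=[CH:11][CH2:6][CH:8]=[CH:7][CH2:4]1` a difluoromethyl group sits on C10, and C10 is bonded to the reacting carbon C4. As drawn, from left to right, this step is a loss of dihydrogen from a cyclohexa-1,4-diene to an arene. The ring of this diene has six carbons. C10-C11 and C7-C8 are its two drawn double bonds. C4 is bonded to C10 and C7, C6 to C11 and C8, and each of these two carbons is a methylene group: C4 carries H4 and one unnamed hydrogen, C6 carries H6 and one unnamed hydrogen. C11, C7 and C8 carry one hydrogen each. The product side holds two molecules, the arene `FC(F)[c:10]1[cH:11][cH:6][cH:8][cH:7][cH:4]1` and dihydrogen `[H][H]`. The one new bond is H6-H4, between the two named hydrogens. Gone are C6-H6 and C4-H4, one from each methylene group. In the arene, C4 and C6 each carry the one hydrogen that remains. Electronic energies in the gas phase are used throughout; both levels are run on one set of geometries, from B3LYP-D3(BJ)/def2-SVP; each reaction energy is taken between the separate, relaxed molecules of the two sides. The reaction energy of this step is 0.7 kcal/mol at B3LYP-D3(BJ)/def2-SVP, 3.5 kcal/mol at ωB97M-V/def2-TZVP, a shift of +2.8 kcal/mol. Over 117 counted steps of this class, the same change of level shifts the reaction energy by +2.7 kcal/mol in the median, by +2.3 kcal/mol to +3.5 kcal/mol in eight of ten; this step, one of those counted, lies inside that span. Given a further step of the class, add 2.7 kcal/mol to the value at B3LYP-D3(BJ)/def2-SVP, and the result estimates that step's reaction energy at ωB97M-V/def2-TZVP; 0.8 kcal/mol is the margin (how far that span reaches from its median); what the margin covers is the shift's spread among the counted steps, not the error of either level. For this step the rule yields 0.7 kcal/mol plus 2.7 kcal/mol, that is 3.4 kcal/mol; the calculation at ωB97M-V/def2-TZVP has 3.5 kcal/mol; the difference, 0.1 kcal/mol, is inside the margin.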